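Which bonds have to be made, and which broken, in `[CH:3]#[N+:6][CH2-:2].CC(=O)O[CH:8]=[C:9](C)C>>CC(=O)O[C@@H:8]1[CH2:2][N:6]=[CH:3][C:9]1(C)C`? As drawn, from left to right, this step is a 1,3-dipolar cycloaddition of a nitrile ylide to an alkene.

Two bonds form: C3-C9 and C2-C8. The C9-C8 double bond of the alkene drops to a single bond. No pair of bonded atoms comes apart, so nothing is broken outright.

What does the ylide bring to these bonds? The ylide `[CH:3]#[N+:6][CH2-:2]` is a chain of three heavy atoms. C3 carries one hydrogen and is triple-bonded to N6. N6 bears the formal positive charge and is joined by a single bond to C2, a methylene end with the formal negative charge. The two carbon ends of the chain, C3 and C2, each take a new bond.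

What does the alkene bring? The alkene `CC(=O)O[CH:8]=[C:9](C)C` has two unlike ends. C8 carries one hydrogen and the acetoxy group, attached through its ester oxygen. C9 carries two methyl groups and no hydrogen.

Which end meets which? As drawn, the hydrogen-bearing end of the ylide, C3, meets the dimethyl end of the alkene, C9. The methylene end, C2, meets C8, the carbon with the acetoxy group.

What is new in the product? The product `CC(=O)O[C@@H:8]1[CH2:2][N:6]=[CH:3][C:9]1(C)C` holds a five-membered ring with one nitrogen, closed from C8, C2, N6, C3 and C9, and it has no formal charges. The ring has a double bond between N6 and C3. C9 is now a quaternary carbon, and C8 is a stereocentre, drawn in one configuration.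

On geometries from B3LYP-D3(BJ)/def2-SVP throughout: electronic energies in the gas phase, with barriers from the separated molecules.

+1.9 kcal/mol: by so much this step's barrier moves from B3LYP-D3(BJ)/def2-SVP, 8.0 kcal/mol, to B3LYP-D3(BJ)/def2-TZVP, 9.9 kcal/mol. The 102 steps of its class computed alike show +1.8 kcal/mol in the median for that change, eight of ten between +1.4 kcal/mol and +2.2 kcal/mol: this step lies inside that span. What to allow for on a next step of this class computed alike: 0.4 kcal/mol around the barrier at B3LYP-D3(BJ)/def2-SVP with the class's median added, as in eight of ten or more of these steps. Tried on this step: 9.8 kcal/mol expected, 9.9 kcal/mol found at B3LYP-D3(BJ)/def2-TZVP: off by 0.1 kcal/mol, inside the allowance.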